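The forecaster saw the drawn structures, the bonds that change, the level, the medium and the question asked, and it saw no number of the calculation. The step as drawn is `C[C:7](C)=[S+:8][O-:5].CC[C:1](C(=O)OC)=[CH2:4]>>CC[C@:1]1(C(=O)OC)[O:5][S:8][C:7](C)(C)[CH2:4]1`. As drawn, from left to right, this step is a 1,3-dipolar cycloaddition of a sulfine (a thiocarbonyl oxide) to an alkene. Partner A is `C[C:7](C)=[S+:8][O-:5]`, which bears O5, C7 and S8, and partner B is `[CH2:4]=[C:1](CC)C(=O)OC`, which bears C1 and C4.

What can be read off the drawing? In partner A, C7 carries two methyl groups and is doubly bonded to S8, which bears a positive formal charge and holds O5, which bears a negative one. In partner B, C1 carries an ethyl group and the ester group, and C4 is the methylene end of the double bond. Two bonds form, C7-C4 and O5-C1, and a ring of five atoms closes in the product.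

What should the transition state look like? The forecaster reasoned that C7 is the nucleophilic terminus of the dipole and that C4 is the electrophilic end of the alkene. It expected C7-C4 to be considerably more advanced than O5-C1. The forecaster thought that O5-C1 should stay long because O5 attacks a carbon turning quaternary and because the orbital match there is weaker. The forecaster concluded from the long oxygen-carbon distance and the partial carbon-carbon formation that the transition state should be early.

And the height of the pass? The forecaster reasoned that partners complementary in polarity should ease the climb.

How high is the climb? The level is M06-2X/def2-TZVP//B3LYP-D3(BJ)/def2-SVP in the gas phase and the energies are given in electronic energy, unless something else is named; a barrier is counted from the complex of the two partners. The path computed for this step runs through the exo saddle point. The calculation gives a barrier of 25.8 kcal/mol in electronic energy above the complex of the two partners at M06-2X/def2-TZVP//B3LYP-D3(BJ)/def2-SVP in the gas phase. The blind forecast of 17.0 kcal/mol for the barrier in electronic energy above the complex of the two partners at M06-2X/def2-TZVP//B3LYP-D3(BJ)/def2-SVP in the gas phase was 8.8 kcal/mol too low.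

What lies beyond the pass? Next comes a reaction energy of -23.4 kcal/mol in electronic energy between the minima at the two ends of the path at M06-2X/def2-TZVP//B3LYP-D3(BJ)/def2-SVP in the gas phase. The path has a single stage.

Which pair of frontier orbitals stands nearer? The gap from the HOMO of partner A to the LUMO of partner B at B3LYP-D3(BJ)/def2-SVP, 5.1 eV, is smaller than the gap from the HOMO of partner B to the LUMO of partner A at B3LYP-D3(BJ)/def2-SVP, 5.6 eV.

Does charge pass between the partners on the way up? The charges are IAO charges and the bond orders are of Wiberg's kind, in the IAO basis, at B3LYP-D3(BJ)/def2-SVP. Partner A has taken up 0.03 e of charge at the transition state, and partner B has given up 0.03 e of charge at the transition state. At the sulfine carbon the path has C7 with a charge of -0.16 e at the reactant end of the path and C7 with a charge of -0.08 e at the transition state. At the methylene end it has C4 with a charge of -0.26 e at the reactant end of the path and C4 with a charge of -0.28 e at the transition state.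

Where do the new bonds stand in space? Two lengths frame the carbon-carbon bond: C7-C4 at 1.54 Å at the product end of the path and C7-C4 at 2.13 Å at the transition state. The forecast of 2.20 Å for C7-C4 was 0.07 Å too long, which counts as a hit.

The carbon-oxygen bond is the next to ask about. For it the path holds O5-C1 at 1.45 Å at the product end of the path and O5-C1 at 2.30 Å at the transition state. The forecast of 2.65 Å for O5-C1 was 0.35 Å too long.

How far have the bonds come in electronic terms? The optimised structure has a bond order of 0.44 for C7-C4 and a bond order of 0.25 for O5-C1. Inside the partners it has a bond order of 1.22 for C7-S8, a bond order of 1.45 for C4-C1 and a bond order of 1.16 for S8-O5. C7-C4 stands at 45% of its change in bond order, and O5-C1 stands at 27% of its change in bond order. The two forming bonds have made 36% of their change in bond order on average. The blind forecast that the transition state would be early holds: the transition state is early.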